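Read as drawn, the reaction is `Cl[C:2]#[N+:7][N-:3]c1ccccc1.c1ccc([C:6]#[CH:8])nc1>>Cl[c:2]1[n:7][n:3](-c2ccccc2)[cH:8][c:6]1-c1ccccn1`. In `Cl[C:2]#[N+:7][N-:3]c1ccccc1` a chlorine sits on C2 and a phenyl ring on N3, with N7 between them. Two bonds form, C2-C6 and N3-C8, and they close the ring of `Cl[c:2]1[n:7][n:3](-c2ccccc2)[cH:8][c:6]1-c1ccccn1`. The alkyne partner varies in one group, and that group stands on C6, an atom that gains a bond: a 2-pyridyl ring in `[CH:8]#[C:6]c1ccccn1` and a dimethoxyboryl group in `[CH:8]#[C:6]B(OC)OC`. The other alkyne carbon, C8, carries hydrogen in both members.

The forecaster pictured the nitrile imine as an electron-rich dipole. The forecaster reasoned that the barrier should fall as the alkyne became a better acceptor. It argued that the empty orbital on boron would pull down the empty orbital of the alkyne. It expected the oxygen lone pairs to quench that vacancy partially. The forecaster judged that the 2-pyridyl ring would withdraw less strongly. Its conjugation was thought to stabilise mainly the reactant. The forecaster expected the dimethoxyboryl member to have the lower barrier and guessed a definite gap between the two.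

The level here is ωB97M-V/def2-TZVP//B3LYP-D3(BJ)/def2-SVP in the gas phase and the kind of energy electronic energy, save where another is named; a barrier is measured from the separated molecules. The blind forecast that the dimethoxyboryl member would have the lower barrier holds: the barrier in electronic energy above the separated molecules at ωB97M-V/def2-TZVP//B3LYP-D3(BJ)/def2-SVP in the gas phase for the 2-pyridyl member, 4.4 kcal/mol, is higher than that for the dimethoxyboryl member, 2.7 kcal/mol. On the size of the gap, the blind forecast of 3.0 kcal/mol for the gap by which the dimethoxyboryl member would lie below the other, both barriers taken in electronic energy above the separated molecules at ωB97M-V/def2-TZVP//B3LYP-D3(BJ)/def2-SVP in the gas phase, came out 1.3 kcal/mol too large, which counts as a hit. With the group on C6 exchanged, the barrier in electronic energy above the separated molecules at ωB97M-V/def2-TZVP//B3LYP-D3(BJ)/def2-SVP in the gas phase of the dimethoxyboryl member lies 1.7 kcal/mol below that of the 2-pyridyl member.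

The next question is what each transition state looks like, and here bond orders are Wiberg bond orders in the IAO basis and charges are IAO charges, at B3LYP-D3(BJ)/def2-SVP. The bond formed at the substituted carbon is C2-C6, and its partner is N3-C8. C2-C6 and N3-C8 are about equally far along at the transition state of the 2-pyridyl member, and at the transition state of the dimethoxyboryl member, N3-C8 and C2-C6 are about equally far along. For the position along the path, the transition state is early in both members. Across several measures at once, the two members are about the same in the mean share of their change in bond order that the two forming bonds have made, the charge on C2, the charge on C8 and the synchronicity, all at the transition state.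

The carbon that bears the varied group deserves its own look: the charge on C6 at the transition state of the 2-pyridyl member, -0.05 e, is more positive than that at the transition state of the dimethoxyboryl member, -0.16 e. At the other end of the dipole, the calculation has a charge of -0.17 e on N3 at the transition state of the 2-pyridyl member and a charge of -0.15 e on N3 at the transition state of the dimethoxyboryl member.

Where the step ends is a separate matter: the reaction energy in electronic energy between the separate, relaxed molecules of the two sides at ωB97M-V/def2-TZVP//B3LYP-D3(BJ)/def2-SVP in the gas phase for the dimethoxyboryl member, -113.6 kcal/mol, is higher than that for the 2-pyridyl member, -119.8 kcal/mol. One further pair of barriers comes from the method used for the geometries. The barrier in electronic energy above the separated molecules at B3LYP-D3(BJ)/def2-SVP in the gas phase for the 2-pyridyl member, 1.0 kcal/mol, is higher than that for the dimethoxyboryl member, -1.8 kcal/mol.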